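`COC(=O)c1ccc([C:5](=[O:7])[SiH:1](C)C)cc1`

What sits on the reacting atoms? C5 carries a doubly bonded O7, a benzene ring with a methyl ester group para to C5, and the silicon Si1. Si1 bears two methyl groups and one hydrogen. The step as drawn is `COC(=O)c1ccc([C:5](=[O:7])[SiH:1](C)C)cc1>>COC(=O)c1ccc([C:5][O:7][SiH:1](C)C)cc1`.

As drawn, from left to right, this step is a 1,2-shift of silicon from carbon to oxygen in an acylsilane.

Which bonds change? Si1-O7 forms, Si1-C5 breaks, and C5-O7 drops to a single bond. C5 is left with two neighbours, O7 and the ring.

What would the structures lead one to expect? The forecaster reasoned that a strong silicon-oxygen bond would replace a weaker carbon-silicon bond. It reasoned that destroying the carbonyl pi bond and making a divalent carbon would offset that gain. The forecaster concluded that the step should be endothermic. It expected the oxygen lone pair and the aryl ring to stabilize the product. It expected the aryl ring and the para ester group to stabilize the transition state by delocalization.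

How high is the saddle point? Unless something else is named, an energy here is an electronic energy at ωB97M-V/def2-TZVP on geometries from B3LYP-D3(BJ)/def2-SVP in the gas phase, and a barrier is counted from the reactant at its lowest located minimum. The calculation finds a 29.6 kcal/mol barrier in electronic energy above the reactant at its lowest located minimum at ωB97M-V/def2-TZVP//B3LYP-D3(BJ)/def2-SVP in the gas phase. The blind forecast of 29.0 kcal/mol for the barrier in electronic energy above the reactant at its lowest located minimum at ωB97M-V/def2-TZVP//B3LYP-D3(BJ)/def2-SVP in the gas phase lies 0.6 kcal/mol under the calculated value and counts as a hit.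

What happens to that barrier in other kinds of energy? Zero-point energy is the vibrational energy that a molecule keeps even at absolute zero. With this term included, the step has a 28.6 kcal/mol barrier in electronic energy with zero-point energy above the reactant at its lowest located minimum at ωB97M-V/def2-TZVP//B3LYP-D3(BJ)/def2-SVP in the gas phase. Going from electronic energy to electronic energy with zero-point energy at B3LYP-D3(BJ)/def2-SVP in the gas phase moves the barrier, counted from the reactant at its lowest located minimum, by 1.0 kcal/mol, which counts as about the same.

Enthalpy brings a 28.3 kcal/mol barrier in enthalpy above the reactant at its lowest located minimum at ωB97M-V/def2-TZVP//B3LYP-D3(BJ)/def2-SVP in the gas phase. Going from electronic energy to enthalpy at B3LYP-D3(BJ)/def2-SVP in the gas phase lowers the barrier, counted from the reactant at its lowest located minimum, by 1.3 kcal/mol.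

Free energy comes next, with a 29.4 kcal/mol barrier in free energy (harmonic, 1 atm) above the reactant at its lowest located minimum at ωB97M-V/def2-TZVP//B3LYP-D3(BJ)/def2-SVP in the gas phase. Going from electronic energy to free energy (harmonic, 1 atm) at B3LYP-D3(BJ)/def2-SVP in the gas phase moves the barrier, counted from the reactant at its lowest located minimum, by 0.2 kcal/mol, which counts as about the same.

Treating the low modes after Grimme gives a 29.1 kcal/mol barrier in free energy (low modes after Grimme, 1 atm) above the reactant at its lowest located minimum at ωB97M-V/def2-TZVP//B3LYP-D3(BJ)/def2-SVP in the gas phase. Going from electronic energy to free energy (low modes after Grimme, 1 atm) at B3LYP-D3(BJ)/def2-SVP in the gas phase moves the barrier, counted from the reactant at its lowest located minimum, by 0.5 kcal/mol, which counts as about the same.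

A change of standard state gives a 29.4 kcal/mol barrier in free energy (harmonic, 1 M) above the reactant at its lowest located minimum at ωB97M-V/def2-TZVP//B3LYP-D3(BJ)/def2-SVP in the gas phase and a 29.1 kcal/mol barrier in free energy (low modes after Grimme, 1 M) above the reactant at its lowest located minimum at ωB97M-V/def2-TZVP//B3LYP-D3(BJ)/def2-SVP in the gas phase.

From where is the climb counted? The barriers so far all take the same zero. The path itself offers another starting point, and from it comes a 29.5 kcal/mol barrier in electronic energy above the minimum at the reactant end of the path at ωB97M-V/def2-TZVP//B3LYP-D3(BJ)/def2-SVP in the gas phase.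

Where does the step lead? The path has a reaction energy of 24.2 kcal/mol in electronic energy between the minima at the two ends of the path at ωB97M-V/def2-TZVP//B3LYP-D3(BJ)/def2-SVP in the gas phase. The two sides show a reaction energy of 24.3 kcal/mol in electronic energy between the separate, relaxed molecules of the two sides at ωB97M-V/def2-TZVP//B3LYP-D3(BJ)/def2-SVP in the gas phase. The step also has a reaction energy of 30.8 kcal/mol in electronic energy between the minima at the two ends of the path at B3LYP-D3(BJ)/def2-SVP in the gas phase. The blind forecast of 15.0 kcal/mol for the reaction energy in electronic energy between the separate, relaxed molecules of the two sides at ωB97M-V/def2-TZVP//B3LYP-D3(BJ)/def2-SVP in the gas phase lies 9.3 kcal/mol under the calculated value.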